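`Fc1c(F)c(F)c([C:4]#[CH:1])c(F)c1F.C[S:7][OH:5]>>C[S@:7]([C:4](c1c(F)c(F)c(F)c(F)c1F)=[CH2:1])=[O:5]`

`CO[C:4]#[CH:1].C[S:7][OH:5]>>CO[C:4](=[CH2:1])[S@@:7](C)=[O:5]`

The two reactions drawn here belong to one class: read from left to right, each is a syn addition of a sulfenic acid to an alkyne over five centres, giving the vinyl sulfoxide.

What stays the same in both reactions is the sulfenic acid: a small molecule with a methyl group on sulfur S7, with S7 bonded to oxygen O5 and O5 carrying the hydrogen H5. The partner of this acid is in each case an alkyne with a bare hydrogen at one end. C1 is that terminal carbon, C4 is the inner alkyne carbon, and a triple bond joins them.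

In the pentafluorophenyl member, C4 carries a six-membered benzene ring with fluorine on all five of its free positions. In the methoxy member, C4 carries an oxygen that bears a methyl group. This group is the one change between the two reactions, and it sits directly on C4, an atom that gains a bond.

The bond changes are drawn alike for both members. The O5-H5 bond breaks, the C1-H5 bond forms and the C4-S7 bond forms. The link between C1 and C4 is drawn triple in the alkyne and double in the product. O5 stays on S7 and becomes the sulfoxide oxygen, with the S7-O5 bond drawn single in the acid and double in the product.

Each product is a vinyl sulfoxide. S7 holds its methyl group and O5 and is joined to C4, which still bears the changed group. C1 is a methylene end, with the former H5 as one of its two hydrogens.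

All barriers here are electronic energies in the gas phase; each structure is the one optimised at B3LYP-D3(BJ)/def2-SVP, whatever the level of its energy; gaps of 1.0 kcal/mol or less are left uncalled; for either member a barrier is the height above the separated molecules.

At B3LYP/def2-SVP the barrier is 12.8 kcal/mol for the pentafluorophenyl member and 8.5 kcal/mol for the methoxy member; between the two lies a gap of 4.3 kcal/mol, the methoxy member being the lower.

At B3LYP-D3(BJ)/def2-SVP the calculation gives 5.7 kcal/mol for the pentafluorophenyl member and 2.8 kcal/mol for the methoxy member; the methoxy member's is the lower by 2.9 kcal/mol.

From B3LYP/def2-SVP to B3LYP-D3(BJ)/def2-SVP the pentafluorophenyl member's barrier moves by -7.1 kcal/mol and the methoxy member's by -5.7 kcal/mol; the gap between the two, counted as the methoxy member's barrier less the pentafluorophenyl member's, changes from -4.3 kcal/mol to -2.9 kcal/mol, by 1.4 kcal/mol.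

For the 212 pairs counted in this class, which 169 reactions make up, a barrier's move has a median size of 6.9 kcal/mol, a gap's move one of 0.5 kcal/mol, and eight of ten gaps move by no more than 1.2 kcal/mol; 98 of the pairs have a gap that is called at B3LYP/def2-SVP: at B3LYP-D3(BJ)/def2-SVP the order is kept in 79 of these, turned round in none and too close to call in 19; this pair is one of those counted.

Should a further pair of this class come up, take the gap at B3LYP/def2-SVP as the estimate of the gap at B3LYP-D3(BJ)/def2-SVP, usually to within 1.2 kcal/mol; a barrier by itself moves by 6.9 kcal/mol in the median, at least twice as far as a gap (0.5 kcal/mol); how true either level is lies outside these numbers.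

With 1.4 kcal/mol, the move of this pair's gap lies beyond the allowance of 1.2 kcal/mol; the methoxy member has the lower barrier at B3LYP/def2-SVP and at B3LYP-D3(BJ)/def2-SVP alike: the order holds.

How often such an estimate holds was counted on some computed cases of the class; for further cases it may hold less often.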